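The question asks how high the barrier of the step `C[C:1](=O)[CH:9](O)/[C:7](C)=[CH:3]/C>>C[C:1](=O)[CH:3](C)/[C:7](C)=[CH:9]\O` lies at each of three levels of theory, and how far those numbers stand apart.

In the reactant, C9 carries a hydroxyl group and one hydrogen and stands between two carbons. One is C1, the carbonyl carbon of an acetyl group, which also bears a methyl group. The other is C7, which bears a methyl group and is double-bonded to C3, and C3 carries a methyl group and one hydrogen. In the product, C3 carries the acetyl group beside its methyl group and hydrogen, while the hydroxyl group remains on C9. The acetyl group has therefore passed from one end of the chain C9, C7, C3 to the other. C3-C1 forms and C1-C9 breaks. C7-C9 rises to a double bond and C3-C7 drops to a single bond. At the saddle point the reacting atoms C1, C3, C7 and C9 form a ring of four atoms.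

The saddle point and the minima on both sides were optimised at B3LYP-D3(BJ)/def2-SVP. The other two levels, M06-2X/def2-TZVP and ωB97M-V/def2-TZVP, are single points on those geometries. How high is the barrier at each level? What reaction energy goes with it? How far does each single-point barrier stand from the barrier at the geometry's own level?

For the energies, what follows is electronic energy at B3LYP-D3(BJ)/def2-SVP in the gas phase wherever nothing else is named, with each barrier counted from the minimum at the reactant end of the path. The acetyl transfer has a barrier in electronic energy above the minimum at the reactant end of the path at B3LYP-D3(BJ)/def2-SVP in the gas phase that comes to 57.5 kcal/mol. The first single point yields a barrier in electronic energy above the minimum at the reactant end of the path at M06-2X/def2-TZVP//B3LYP-D3(BJ)/def2-SVP in the gas phase that comes to 60.2 kcal/mol. The second single point returns a barrier in electronic energy above the minimum at the reactant end of the path at ωB97M-V/def2-TZVP//B3LYP-D3(BJ)/def2-SVP in the gas phase that comes to 62.4 kcal/mol.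

Now the two ends of the path. Between reactant and product the calculation finds a reaction energy of -2.4 kcal/mol in electronic energy between the minima at the two ends of the path at B3LYP-D3(BJ)/def2-SVP in the gas phase. The first single point yields a reaction energy of -1.7 kcal/mol in electronic energy between the minima at the two ends of the path at M06-2X/def2-TZVP//B3LYP-D3(BJ)/def2-SVP in the gas phase. The second returns a reaction energy of -1.7 kcal/mol in electronic energy between the minima at the two ends of the path at ωB97M-V/def2-TZVP//B3LYP-D3(BJ)/def2-SVP in the gas phase.

That leaves the shifts in the barrier. Going from B3LYP-D3(BJ)/def2-SVP to M06-2X/def2-TZVP//B3LYP-D3(BJ)/def2-SVP, in electronic energy in the gas phase, raises the barrier, counted from the minimum at the reactant end of the path, by 2.7 kcal/mol. In the same way of counting, going from B3LYP-D3(BJ)/def2-SVP to ωB97M-V/def2-TZVP//B3LYP-D3(BJ)/def2-SVP, in electronic energy in the gas phase, raises the barrier, counted from the minimum at the reactant end of the path, by 4.8 kcal/mol.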